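The bonds to be made and broken are read from `CC[O:9][CH2:2][C:7]#[CH:8]>>CC[O:9][CH:8]=[C:7]=[CH2:2]`. The class of this step gathers steps that start from one molecule, drawn from two public data sets and recomputed alike, in each of which, as here, a carbon-oxygen bond forms, a carbon-oxygen bond breaks, a carbon-carbon single bond becomes a double bond and a carbon-carbon triple bond becomes a double bond. For the class it counts which bonds change and which of them share an atom, nothing else in the molecule; no member has more than 8 non-hydrogen atoms.

What is the starting molecule? `CC[O:9][CH2:2][C:7]#[CH:8]` is an ether with a terminal alkyne in one of its two carbon arms. O9 bears an ethyl group on one side and the methylene carbon C2 on the other. C2 carries two hydrogens and is joined to C7. C7 carries no hydrogen and is triply bonded to C8, the alkyne end, which carries one hydrogen.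

Which bonds change, and how? The three carbons C2, C7 and C8 form an unbranched chain, with O9 attached at its C2 end. O9-C8 forms at the opposite end of that chain, and O9-C2 breaks. C7-C8 drops from a triple to a double bond, and C2-C7 rises to a double bond.

What is new in the product? `CC[O:9][CH:8]=[C:7]=[CH2:2]` is an allene and an isomer of the starting ether, with two double bonds meeting at C7. C8 now bears O9, and C2 is a terminal methylene carbon.

What shape do the reacting atoms take on the way? At the saddle point O9, C2, C7 and C8 form a ring of four atoms.

Counted from the minimum at the reactant end of the path: electronic energies, gas phase, geometries from B3LYP-D3(BJ)/def2-SVP throughout. The barrier of this step: 68.4 kcal/mol at B3LYP/def2-SVP; 67.5 kcal/mol at B3LYP-D3(BJ)/def2-SVP; the move, -0.9 kcal/mol. Over 34 steps of the class, computed alike, that change has a median of -0.8 kcal/mol; its middle eight tenths run from -1.4 kcal/mol to -0.5 kcal/mol: this step lies inside that span. For a next step computed alike expect the barrier at B3LYP-D3(BJ)/def2-SVP within 0.6 kcal/mol of its barrier at B3LYP/def2-SVP plus the class's median: the sum lay that near in eight of ten or more of the steps counted. With nothing added this step's barrier at B3LYP/def2-SVP lies 0.9 kcal/mol from the one at B3LYP-D3(BJ)/def2-SVP; the class's median brings it to 67.6 kcal/mol, which is 0.1 kcal/mol off: within the allowance. This step is one of the 34 steps counted.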